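Six atoms make the ring I begin with, and the drawing gives them: `CC[N+:4]([B-:8](Cl)(Cl)[CH2:2][CH:9]=[CH2:1])=[CH2:3]>>CC[N:4]([B:8](Cl)Cl)[CH2:3][CH2:1][CH:9]=[CH2:2]`.

The step drawn here, read from left to right, is a transfer of the allyl group from boron to the imine carbon within the adduct of an allylborane with an imine, over a ring of six, giving an aminoborane.

I walk around the ring: C1, C9, C2, B8, N4, C3, and back to C1 through the link that is new on the right side. I read the left side with care. B8 carries two chlorines and a formal minus charge. N4 carries an ethyl group and a formal plus charge, and B8 is bonded to N4. C3 is a methylene end, double-bonded to N4. C2 is a methylene bonded to B8. C9 is joined to C2, and C9 is double-bonded to the terminal C1.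

Now the right side. Both formal charges are gone. C1 is bonded to C3. C2 has left B8 and stands as a terminal methylene, double-bonded to C9. B8 has gone from four bonds to three.

That fixes my bookkeeping, and I commit to it. C1-C3 forms. C2-B8 breaks. C9-C2 rises to a double bond. C1-C9 drops to a single bond. N4-C3 drops to a single bond. B8-N4 is drawn single on both sides, so I give it no word of change. The chlorines and the ethyl group stay in place on both sides.

Next I fix my terms. Unless the sentence names something else, read every energy as electronic energy at B3LYP-D3(BJ)/def2-SVP in the gas phase and every barrier as measured from the minimum at the reactant end of the path. Also, by bond order is meant the Wiberg bond order in the IAO basis, by charge the IAO charge.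

I look at C1-C3 and C2-B8 on the climb. The point at 24% of the stretch of the path in which the bonds change has an electronic energy at B3LYP-D3(BJ)/def2-SVP in the gas phase of 7.6 kcal/mol above the minimum at the reactant end of the path, with 2.43 Å for C1-C3 (bond order 0.15), 1.72 Å for C2-B8 (0.80).

Where does the transition state lie? The transition state comes at 49% of the stretch of the path in which the bonds change.

Is it early or late? Early or late is judged here by the bond orders: on average the two forming and breaking bonds have come 44% of their way at the transition state (early under 40%, late over 60%), which makes it central; the place on the way, in per cent of the stretch, is a second measure.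

I take stock of the ring again: at the saddle point, the six reacting atoms form a boat. The path has a single stage.

How high is the barrier? The climb comes out as a barrier of 13.1 kcal/mol at B3LYP-D3(BJ)/def2-SVP in the gas phase, in electronic energy, above the minimum at the reactant end of the path. Beside it stands a barrier of 17.6 kcal/mol at ωB97M-V/def2-TZVP//B3LYP-D3(BJ)/def2-SVP in the gas phase, in electronic energy, above the minimum at the reactant end of the path.

I return to C1-C3 and C2-B8 once more. The point at 75% of the stretch of the path in which the bonds change has an electronic energy at B3LYP-D3(BJ)/def2-SVP in the gas phase of 1.2 kcal/mol above the minimum at the reactant end of the path, with 1.74 Å for C1-C3 (bond order 0.84), 2.26 Å for C2-B8 (0.20).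

From the point at 75% of that stretch the energy has 24.0 kcal/mol yet to fall to the minimum at the product end of the path. The calculation gives a -22.8 kcal/mol reaction energy at B3LYP-D3(BJ)/def2-SVP in the gas phase, in electronic energy, between the minima at the two ends of the path.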